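The opening thought on seeing `COC(=O)[c:9]1nc[cH:8][n:5][n:2]1.COB(OC)[C:4]#[CH:7]>>COB(OC)[c:4]1[c:9](C(=O)OC)nc[cH:8][cH:7]1.[N:5]#[N:2]` concerns the ring with three nitrogen atoms, which must take up the carbon-carbon triple bond and give off dinitrogen. As drawn, from left to right, this step is a Diels-Alder reaction of a triazine or pyridazine with an alkyne in which dinitrogen leaves in the same kinetic step. From the saddle point the path followed at this level leads down to the aromatic ring and N2 and passes the bicyclic adduct's geometry without stopping at a minimum. Here partner A is `COC(=O)[c:9]1nc[cH:8][n:5][n:2]1`, which bears N2, N5, C8 and C9, and partner B is `[CH:7]#[C:4]B(OC)OC`, which bears C4 and C7. C9 carries the ester group and C4 the dimethoxyboryl group, while C7 and C8 each carry a hydrogen. N2 and N5 are neighbours in the ring. The bonds C9-C4 and C8-C7 form, C9-N2 and N5-C8 break, and N2 and N5 leave as dinitrogen. The drawn product keeps one ring nitrogen.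

The forecaster reasoned that bond formation would dominate the step. It expected the expulsion of dinitrogen to develop only past the saddle point. C9-N2 should therefore stay close to its length in the ring of the reactant. The forecaster reasoned that the ester group on C9 would lower the empty orbital of the ring. It expected the boron group on C4 to polarise the alkyne and to give C7 the larger share of the filled orbital, but that polarity is probably mistaken, since a boryl group is a π acceptor and makes C7 the electrophilic end. From its premise the forecaster pictured C7 reaching toward the electrophilic C8 ahead of the contact between C9 and C4. C8-C7 should then be the shorter of the two forming bonds. The forecaster thought the bending of the alkyne would push the barrier upward; it expected the electron-poor ring and the driving force from losing dinitrogen to work the other way. The forecaster judged that the forming bonds would be substantially developed at the saddle point while the breaking bonds would have hardly begun. It concluded that the geometry would be central.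

The drawn ring of partner A is the starting point of the calculation, with a C9-N2 distance of 1.33 Å at the reactant end of the path. The optimised saddle point has a C9-N2 distance of 1.38 Å at the transition state. The forecast of 1.40 Å for C9-N2 is 0.02 Å longer than the calculated value and counts as a hit. For the second ring bond that breaks, the reactant end of the path has an N5-C8 distance of 1.33 Å at the reactant end of the path, and the saddle point has an N5-C8 distance of 1.39 Å at the transition state. C9-N2 at the transition state, 1.38 Å, and N5-C8, 1.39 Å, are about the same.

The forming bonds come next, and the saddle point has a C8-C7 distance of 1.95 Å at the transition state. The forecast of 2.20 Å for C8-C7 is 0.25 Å longer than the calculated value. C8-C7 at the transition state, 1.95 Å, is shorter than C9-C4, 2.44 Å. In the product the two bonds stand at a C9-C4 distance of 1.41 Å at the product end of the path and a C8-C7 distance of 1.39 Å.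

Now the energy of the step. Barriers are counted from the complex of the two partners; unless something else is named they are given in electronic energy, in the gas phase, at ωB97M-V/def2-TZVP//B3LYP-D3(BJ)/def2-SVP. The step as a whole comes out with a reaction energy in electronic energy between the minima at the two ends of the path at ωB97M-V/def2-TZVP//B3LYP-D3(BJ)/def2-SVP in the gas phase that comes to -92.6 kcal/mol. For the passage over the saddle point the calculation gives a barrier in electronic energy above the complex of the two partners at ωB97M-V/def2-TZVP//B3LYP-D3(BJ)/def2-SVP in the gas phase that comes to 27.6 kcal/mol. The blind forecast of 23.0 kcal/mol for the barrier in electronic energy above the complex of the two partners at ωB97M-V/def2-TZVP//B3LYP-D3(BJ)/def2-SVP in the gas phase lies 4.6 kcal/mol under the calculated value.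

Then the frontier orbitals. The gap from the HOMO of partner B to the LUMO of partner A at B3LYP-D3(BJ)/def2-SVP, 5.2 eV, is smaller than the gap from the HOMO of partner A to the LUMO of partner B at B3LYP-D3(BJ)/def2-SVP, 6.3 eV. How much charge has moved between the partners, and how far has each bond come at the saddle point? Bond orders are Wiberg bond orders in the IAO basis and charges are IAO charges, at B3LYP-D3(BJ)/def2-SVP. Partner A has taken up 0.07 e of charge at the transition state, and partner B has given up 0.07 e of charge at the transition state. The two forming bonds have reached a C8-C7 bond order of 0.47 at the transition state and a C9-C4 bond order of 0.25. C8-C7 has made 32% of its change in bond order, and C9-C4 has made 18% of its change in bond order. On the breaking side, C9-N2 has made 14% of its change in bond order, and N5-C8 has made 20% of its change in bond order. On average the four forming and breaking bonds stand at 21% of their change in bond order. Along the path N5-C8 and C9-N2 change together. The path runs in two stages through a single transition state, with no minimum between them. The blind forecast that the transition state would be central does not hold: the transition state is early.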